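`C/[N:7]=[CH:3]/[CH:2]=[CH:6]\[O:1][C:8](=O)c1c(F)c(F)c(F)c(F)c1F>>C[N:7](/[CH:3]=[CH:2]\[CH:6]=[O:1])[C:8](=O)c1c(F)c(F)c(F)c(F)c1F`

`C[Si](C)(C)C[C:8](=O)[O:1]/[CH:6]=[CH:2]\[CH:3]=[N:7]\C>>C[Si](C)(C)C[C:8](=O)[N:7](C)/[CH:3]=[CH:2]\[CH:6]=[O:1]`

As drawn, from left to right, either reaction is a 1,5-shift of an acyl group from oxygen to nitrogen.

Single change between the two structures: the group on C8. The pentafluorophenyl member has a pentafluorophenyl ring there, the (trimethylsilyl)methyl member a (trimethylsilyl)methyl group. The pentafluorophenyl group is a six-membered ring with five fluorine atoms, and its sixth ring carbon is the point of attachment. In the (trimethylsilyl)methyl group, a methylene carbon joins C8 to silicon, and the silicon carries three methyl groups.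

Everything else is the same in both. Each reactant is an open chain. Read from one end: a methyl group on N7, then N7 double-bonded to C3, C3 joined to C2, C2 double-bonded to C6, C6 joined to O1, and O1 joined to C8. So one end is an imine and the other an enol ester, with C8 as the ester's carbonyl carbon.

As drawn, N7-C8 forms and O1-C8 breaks. Along the chain, N7-C3 drops to a single bond, C3-C2 rises to a double bond, C2-C6 drops to a single bond and C6-O1 rises to a double bond.

The varied group sits directly on C8, the atom whose single-bond partner changes from O1 to N7. Each product is an amide: N7 is bonded to its methyl group, to C8 and to C3, and the chain C3, C2, C6 ends in an aldehyde with O1 as its oxygen.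

Both members' barriers are counted from the reactant at its lowest located minimum; the geometries come from B3LYP-D3(BJ)/def2-SVP for both kinds of energy, the harmonic frequencies from the same level; all barriers here come from one level, B3LYP-D3(BJ)/def2-SVP, in the gas phase; gaps of 1.0 kcal/mol or less are left uncalled; a free energy here means 298.15 K and an ideal gas at 1 atm for every molecule.

In electronic energy, the pentafluorophenyl member has a barrier of 9.7 kcal/mol and the (trimethylsilyl)methyl member one of 13.7 kcal/mol; the gap is 4.0 kcal/mol, and the lower barrier is the pentafluorophenyl member's.

The pentafluorophenyl member's barrier stands at 11.6 kcal/mol and the (trimethylsilyl)methyl member's at 15.9 kcal/mol in free energy: the two lie 4.3 kcal/mol apart, and the pentafluorophenyl member has the lower barrier.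

The change from electronic energy to free energy moves the pentafluorophenyl member's barrier by +1.9 kcal/mol and the (trimethylsilyl)methyl member's by +2.2 kcal/mol: the gap (the (trimethylsilyl)methyl member's barrier less the pentafluorophenyl member's) goes from +4.0 kcal/mol to +4.3 kcal/mol and so moves by 0.3 kcal/mol.

For the 171 pairs counted in this class, which 150 reactions make up, a gap moves by 0.4 kcal/mol in the median where a barrier moves by 2.2 kcal/mol (sizes alone), and by 1.0 kcal/mol or less in eight pairs of ten; the order that is called in electronic energy, in 103 pairs, stands in free energy in 92, is turned round in none and is too close to call in 11; this pair is one of those counted.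

Should a further pair of this class come up, the estimate of the gap in free energy is the gap in electronic energy, to within 1.0 kcal/mol in eight cases of ten; a single barrier is another matter: its median move, 2.2 kcal/mol, is at least twice the gap's, 0.4 kcal/mol; these numbers are on the change of the kind of energy alone, not on how true the harmonic treatment is.

Here the gap moves by 0.3 kcal/mol, which is within the allowance of 1.0 kcal/mol; the pair's order holds: the pentafluorophenyl member has the lower barrier in electronic energy and in free energy.

How often such an estimate holds was counted on some computed cases of the class; for further cases it may hold less often.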